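`CC[O:2][C@@:1]1(COC(C)(C)C)[N:8]=[N:3]1>>CC[O:2][C:1]COC(C)(C)C.[N:8]#[N:3]`

`CC[O:2][C@:1]1(CC(C)C)[N:8]=[N:3]1>>CC[O:2][C:1]CC(C)C.[N:8]#[N:3]`

As drawn, from left to right, either reaction is a loss of dinitrogen from a diazirine to a carbene.

Single change between the two structures: the tert-butoxy member carries a tert-butoxy group where the isopropyl member carries an isopropyl group. Everything else is shared. Each reactant is a three-membered ring of C1, N3 and N8, with N3 and N8 joined by a double bond. C1 is the ring's one carbon, and outside the ring it has two substituents: an ethoxy group bonded through O2, and a methylene carbon. That methylene carbon bears the changed group. In the tert-butoxy member, an ether oxygen attaches it there, and that oxygen is bonded to a carbon with three methyl groups. In the isopropyl member, a carbon with two methyl groups attaches directly. Note for later: the changed group is on none of C1, N3 and N8, and the methylene carbon stands between it and C1. In each reaction two bonds break, C1-N8 and C1-N3, and no new bond forms between separate atoms. N3 and N8 end up as dinitrogen, drawn with a triple bond. C1 is left with two bonds, to O2 and to the methylene carbon, and is the carbene centre of the second product.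

One set of geometries, from B3LYP-D3(BJ)/def2-SVP, serves both kinds of energy, and the harmonic frequencies come from there too; both members' barriers are counted from the reactant at its lowest located minimum; which barrier is the lower is said only for gaps over 1.0 kcal/mol; the numbers compared are barriers at B3LYP-D3(BJ)/def2-SVP in the gas phase; zero-point-corrected means that the zero-point energy of the harmonic vibrations is added to the electronic energy.

The barriers in electronic energy are 25.6 kcal/mol for the tert-butoxy member and 27.3 kcal/mol for the isopropyl member; the tert-butoxy member's is the lower by 1.7 kcal/mol.

In the zero-point-corrected energy the barrier is 23.2 kcal/mol for the tert-butoxy member and 25.2 kcal/mol for the isopropyl member: the two lie 2.0 kcal/mol apart, and the tert-butoxy member has the lower barrier.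

With the change of the kind of energy the tert-butoxy member's barrier moves by -2.4 kcal/mol and the isopropyl member's by -2.1 kcal/mol: the gap (the isopropyl member's barrier less the tert-butoxy member's) goes from +1.7 kcal/mol to +2.0 kcal/mol and so moves by 0.3 kcal/mol.

For the 102 pairs counted in this class, which 78 reactions make up, 2.3 kcal/mol is the median size of a barrier's move and 0.1 kcal/mol that of a gap's; eight of ten gaps move by 0.2 kcal/mol or less; where the gap is called in electronic energy, in 60 pairs, the order holds in the zero-point-corrected energy in 58, turns in none and is too close to call in 2; this pair is one of those counted.

Should a further pair of this class come up, the gap in the zero-point-corrected energy is estimated as the gap in electronic energy, plus or minus 0.2 kcal/mol in eight cases of ten; a barrier by itself moves by 2.3 kcal/mol in the median, at least twice as far as a gap (0.1 kcal/mol); none of these numbers says how accurate the harmonic treatment is.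

This pair's own move of the gap, 0.3 kcal/mol, lies beyond the 0.2 kcal/mol of eight in ten; the order of the two holds, with the tert-butoxy member the lower in electronic energy as in the zero-point-corrected energy.

How often such an estimate holds was counted on some computed cases of the class; for further cases it may hold less often.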